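Look first at what sits on the reacting atoms. The diene `[CH2:6]=[CH:5]/[CH:7]=[CH:4]\Cl` carries a chlorine on its end carbon C4, while its other end, C6, is a plain methylene. In the alkene `[CH2:1]=[CH:2]C(N)=O` the amide group stands on C2, and C1 is again a methylene end. What has to happen to reach `NC(=O)[C@@H:2]1[CH2:1][CH2:6][CH:5]=[CH:7][C@@H:4]1Cl`? C6-C1 forms and C4-C2 forms. C5-C7 rises to a double bond, while C1-C2, C5-C6 and C4-C7 drop to single bonds. The chlorine and the amide group end up on neighbouring carbons of a six-membered ring. At the transition state the reacting atoms form a ring of six, in the exo shape with the diene s-cis.

How high would you place the barrier from the drawings alone? The forecaster reasoned that the amide carbonyl pulls electron density out of the alkene. It thought that the chlorine gives a little and takes a little, so that the diene should be only mildly activated. The forecaster judged the electronic match reasonable but not strong. For the reaction energy the forecaster argued that two pi bonds traded for two sigma bonds should release a good deal. It thought that the conjugation lost in both partners would trim that release, and that the neighbouring chlorine and amide group would trim it too.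

Now a convention before any energy: the level is ωB97M-V/def2-TZVP//B3LYP-D3(BJ)/def2-SVP in the gas phase and the energies are given in electronic energy, unless something else is named; a barrier is counted from the separated molecules. For this saddle point the calculation finds a 25.8 kcal/mol barrier in electronic energy above the separated molecules at ωB97M-V/def2-TZVP//B3LYP-D3(BJ)/def2-SVP in the gas phase. The blind forecast of 21.0 kcal/mol for the barrier in electronic energy above the separated molecules at ωB97M-V/def2-TZVP//B3LYP-D3(BJ)/def2-SVP in the gas phase came out 4.8 kcal/mol too low. On the energy of the whole step, the blind forecast of -34.0 kcal/mol for the reaction energy in electronic energy between the separate, relaxed molecules of the two sides at ωB97M-V/def2-TZVP//B3LYP-D3(BJ)/def2-SVP in the gas phase came out 12.5 kcal/mol too high.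

Is that the only number you can call the barrier? Walk through the kinds of energy. With the vibrational ground level included you get a 27.3 kcal/mol barrier in electronic energy with zero-point energy above the separated molecules at ωB97M-V/def2-TZVP//B3LYP-D3(BJ)/def2-SVP in the gas phase. The thermal step after that yields a 26.6 kcal/mol barrier in enthalpy above the separated molecules at ωB97M-V/def2-TZVP//B3LYP-D3(BJ)/def2-SVP in the gas phase. Next comes a 39.2 kcal/mol barrier in free energy (harmonic, 1 atm) above the separated molecules at ωB97M-V/def2-TZVP//B3LYP-D3(BJ)/def2-SVP in the gas phase. What does the treatment after Grimme change? Each vibration's entropy is placed between that of a harmonic oscillator and that of a free rotor, nearer the rotor the softer the vibration, while zero-point energy and enthalpy stay harmonic. Treated that way, the same saddle point has a 40.4 kcal/mol barrier in free energy (low modes after Grimme, 1 atm) above the separated molecules at ωB97M-V/def2-TZVP//B3LYP-D3(BJ)/def2-SVP in the gas phase. Change the standard state and you read a 38.5 kcal/mol barrier in free energy (low modes after Grimme, 1 M) above the separated molecules at ωB97M-V/def2-TZVP//B3LYP-D3(BJ)/def2-SVP in the gas phase.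

From where else can you count? The two partners form a complex, and from it the climb is a 26.3 kcal/mol barrier in electronic energy above the complex of the two partners at ωB97M-V/def2-TZVP//B3LYP-D3(BJ)/def2-SVP in the gas phase.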